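The bromo member: `Br[C:7]([CH:2]=[CH2:3])=[CH2:4].O=C1C=CC(=O)[CH:6]=[C:1]1Br>>O=C1C=CC(=O)[C@H:6]2[CH2:4][C:7](Br)=[CH:2][CH2:3][C@@:1]12Br`

The fluoro member: `Br[C:7]([CH:2]=[CH2:3])=[CH2:4].O=C1C=CC(=O)[CH:6]=[C:1]1F>>O=C1C=CC(=O)[C@H:6]2[CH2:4][C:7](Br)=[CH:2][CH2:3][C@@:1]12F`

The two reactions shown share their class: either one, taken from left to right as drawn, is a Diels-Alder reaction.

The bromo member and the fluoro member start from the same diene: a four-carbon chain, C4, C7, C2, C3, with double bonds C7-C4 and C3-C2 and a bromine on C7. Its partner on the left-hand side is a six-membered ring carrying two carbonyl groups, and the double bond of that ring that takes part is C1-C6, with a hydrogen on C6 and a halogen on C1. On the right-hand side of each reaction stands one molecule, made of two six-membered rings that share the C1-C6 bond. Two new bonds close the second ring: C3-C1 forms and C4-C6 forms. C3-C2, C7-C4 and C1-C6 each drop to a single bond, and C2-C7 rises to a double bond. The one group that differs sits on C1, an atom that takes up a new bond: the bromo member has a bromine there, the fluoro member a fluorine. That halogen stands on C1 on both sides, so in each product C1 is a ring-fusion carbon bonded to the halogen, C3, C6 and a carbonyl carbon.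

For both members the reaction energy is taken between the separate, relaxed molecules of the two sides, right-hand side less left-hand side; a difference of 1.0 kcal/mol or less is too close to call; above that, the lower reaction energy is the more negative or less positive one; what is compared throughout is the electronic reaction energy in the gas phase; reactants and products keep the structures optimised at B3LYP-D3(BJ)/def2-SVP, at whichever level their energy is computed.

The bromo member has a reaction energy of -45.7 kcal/mol at B3LYP-D3(BJ)/def2-SVP, the fluoro member one of -44.8 kcal/mol: too close to call, the difference being 0.9 kcal/mol.

At B3LYP-D3(BJ)/def2-TZVP the reaction energy of the bromo member is -37.6 kcal/mol and that of the fluoro member -36.5 kcal/mol; the bromo member's reaction energy is the lower of the two, by 1.1 kcal/mol.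

On paper, the fluoro member's reaction forwards and the bromo member's backwards add up to an exchange, whose energy is the fluoro member's reaction energy less the bromo member's.

The bromo member's reaction energy shifts by +8.1 kcal/mol between B3LYP-D3(BJ)/def2-SVP and B3LYP-D3(BJ)/def2-TZVP; the fluoro member's shifts by +8.3 kcal/mol; that takes the difference from +0.9 kcal/mol to +1.1 kcal/mol: a change of 0.2 kcal/mol.

The count for this class covers 3,580 pairs built from 3,825 reactions: 0.4 kcal/mol is the median size of a difference's change, 7.7 kcal/mol that of a reaction energy's shift; in eight pairs out of ten the change is 0.9 kcal/mol or less; ranking is possible at B3LYP-D3(BJ)/def2-SVP for 2,304 pairs: at B3LYP-D3(BJ)/def2-TZVP the ranking comes out the same in 2,049, opposite in 27, too close to call in 228; this pair was itself counted.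

If the pair is a new one of this class, the difference at B3LYP-D3(BJ)/def2-SVP serves as the estimate at B3LYP-D3(BJ)/def2-TZVP, to within 0.9 kcal/mol eight times out of ten; the ranking is kept in 2,049 of 2,304 ranked pairs; single reaction energies are shifted at least twice as much, 7.7 kcal/mol against 0.4 kcal/mol in the median; the accuracy of either level is not what these counts test.

This pair's own difference changes by 0.2 kcal/mol between the two settings, within the rule's 0.9 kcal/mol; and a ranking is possible at B3LYP-D3(BJ)/def2-TZVP (the bromo member lower) but not at B3LYP-D3(BJ)/def2-SVP.

How often such an estimate holds was counted on some computed cases of the class; for further cases it may hold less often.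

With the geometries unchanged, a better level, ωB97M-V/def2-TZVP, gives reaction energies of -47.2 kcal/mol for the bromo member and -46.8 kcal/mol for the fluoro member.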